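In the reactant `C[C@:8](N)([OH:3])[N:9](N)[NH2:6]` the carbon C8 carries a methyl group, an amino group, the hydroxyl oxygen O3 and the nitrogen N9. N9 in turn carries two amino groups, one of which is N6. The product `C[C:8](N)([NH2:6])[N:9](N)[OH:3]` has the same skeleton with two substituents exchanged: the hydroxyl group now sits on N9 and the amino group N6 on C8. Four bonds change in the one step `C[C@:8](N)([OH:3])[N:9](N)[NH2:6]>>C[C:8](N)([NH2:6])[N:9](N)[OH:3]`. C8-O3 breaks and N9-N6 breaks, while C8-N6 forms and N9-O3 forms. The link between C8 and N9 is drawn single on both sides, and the reacting atoms C8, O3, N9 and N6 make up a ring of four atoms at the transition state.

From the structures alone the forecaster reasoned that such a swap of two groups across one bond should be costly, since a four-centre arrangement would give poor orbital overlap. The forecaster thought that nitrogen lone pairs next to C8 would buffer the loss of electron density as the hydroxyl group departs, and it reasoned that this help should keep the barrier within reach. The forecaster pictured N6 detaching from N9 and being drawn toward C8, and it thought that O3 would swing over to N9 only afterwards. N9-N6 was therefore expected to change before N9-O3. Because breaking and forming seemed so staggered, the forecaster expected a path in two stages, with the transfer of N6 in one and the settling of O3 on N9 in the other. The forecaster judged that the transition state would be central, since it would balance a partly broken bond at C8 against a partly formed one.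

Following the path calls for two conventions. For the energies, energies are given in electronic energy at B3LYP-D3(BJ)/def2-SVP in the gas phase, unless something else is named, and a barrier is counted from the minimum at the reactant end of the path. For the bonding, the bond orders are of Wiberg's kind, in the IAO basis and the charges are IAO charges. The place to look near the reactant end is the pair of old bonds and the two contacts that are to become bonds: 25% into the stretch of the path in which the bonds change, the electronic energy at B3LYP-D3(BJ)/def2-SVP in the gas phase stands at 52.5 kcal/mol above the minimum at the reactant end of the path; C8-N6 is 2.22 Å long (bond order 0.06), N9-O3 is 2.34 Å long (0.03), C8-O3 is 1.61 Å long (0.81), N9-N6 is 2.03 Å long (0.65).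

Where along this stretch does the saddle point stand? In the computed path the transition state lies at 47% of the stretch of the path in which the bonds change. On its position: the blind forecast that the transition state would be central holds: judged by how far the bond changes have come, the transition state is central. The height of that point is a barrier in electronic energy above the minimum at the reactant end of the path at B3LYP-D3(BJ)/def2-SVP in the gas phase that comes to 82.8 kcal/mol. A single-point energy on the same geometries yields a barrier in electronic energy above the minimum at the reactant end of the path at ωB97M-V/def2-TZVP//B3LYP-D3(BJ)/def2-SVP in the gas phase that comes to 87.1 kcal/mol. As for the height, the blind forecast of 42.0 kcal/mol for the barrier in electronic energy above the minimum at the reactant end of the path at B3LYP-D3(BJ)/def2-SVP in the gas phase lies 40.8 kcal/mol under the calculated value.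

Do the four bonds change in one motion or in sequence? The two bonds at N9 can be set side by side: N9-N6 reaches half of its change at 34% of the stretch of the path in which the bonds change, and N9-O3 reaches half of its change at 69% of that stretch. The blind forecast that N9-N6 would change before N9-O3 along the path holds: along the path N9-O3 lags behind N9-N6. The two bonds at C8 stand in a defined relation to the nitrogen-oxygen contact as well: along the path C8-O3 changes before N9-O3, and along the path N9-O3 lags behind C8-N6. Regarding the form of the profile, the blind forecast that the path would run in two stages does not hold: the path has a single stage.

What remains to inspect is the product end, where the contact between N9 and O3 is the one to watch: 99% into the stretch of the path in which the bonds change, the electronic energy at B3LYP-D3(BJ)/def2-SVP in the gas phase stands at 25.8 kcal/mol above the minimum at the reactant end of the path; C8-N6 is 1.44 Å long (bond order 1.03), N9-O3 is 1.75 Å long (0.72), C8-O3 is 2.37 Å long (0.01), N9-N6 is 2.44 Å long (0.05).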